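All four paths start from the same two molecules, `[CH2:8]=[CH:2]/[CH:4]=[CH:6]/C(C)=O` and `[O:7]=[CH:3]c1cccc(F)c1`. The diene carries the chain C8, C2, C4, C6, with the acetyl group on C6. The aldehyde brings C3, double-bonded to O7 and joined to the fluorophenyl ring. Every path makes two new bonds, one to C3 and one to O7, and at every transition state the reacting atoms form a ring of six atoms, s-cis at the carbonyl group on C6. On every path C3-O7 drops to a single bond, C2-C4 rises to a double bond, and C8-C2 and C4-C6 drop to single bonds.

Where, then, do the paths part? The meta paths join C8 to C3 and C6 to O7, as in the exo meta path: `CC(=O)/[CH:6]=[CH:4]/[CH:2]=[CH2:8].Fc1cccc([CH:3]=[O:7])c1>>CC(=O)[C@H:6]1[CH:4]=[CH:2][CH2:8][C@H:3](c2cccc(F)c2)[O:7]1`. The oxygen then stands in the ring between C3 and C6. The ortho paths pair the atoms the other way, C6 with C3 and C8 with O7, as in the endo ortho path: `CC(=O)/[CH:6]=[CH:4]/[CH:2]=[CH2:8].Fc1cccc([CH:3]=[O:7])c1>>CC(=O)[C@H:6]1[CH:4]=[CH:2][CH2:8][O:7][C@H:3]1c1cccc(F)c1`. The oxygen then stands between C3 and C8, and the acetyl group and the fluorophenyl ring sit on neighbouring ring carbons. Each pairing comes in an exo and an endo form, and their products differ as drawn in the configuration at C6: `CC(=O)[C@H]1C=CC[C@H](c2cccc(F)c2)O1` from exo meta against `CC(=O)[C@@H]1C=CC[C@H](c2cccc(F)c2)O1` from endo meta, and `CC(=O)[C@@H]1C=CCO[C@H]1c1cccc(F)c1` from exo ortho against `CC(=O)[C@H]1C=CCO[C@H]1c1cccc(F)c1` from endo ortho.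

Bond orders are Wiberg bond orders in the IAO basis and charges are IAO charges, at B3LYP-D3(BJ)/def2-SVP. How far has each new bond come at its transition state? In the meta pairing, C8-C3 has made 50% of its change in bond order at the transition state of the exo meta path, and C6-O7 has made 40% of its change in bond order. For its endo form, C8-C3 has made 51% of its change in bond order at the transition state of the endo meta path, and C6-O7 has made 39% of its change in bond order. Turning to the ortho pairing, C6-C3 has made 36% of its change in bond order at the transition state of the exo ortho path, and C8-O7 has made 50% of its change in bond order. For its endo form, C6-C3 has made 37% of its change in bond order at the transition state of the endo ortho path, and C8-O7 has made 52% of its change in bond order. Seen as a whole, the transition state is central in all four paths.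

How high is each barrier? Energies are given in electronic energy at ωB97M-V/def2-TZVP//B3LYP-D3(BJ)/def2-SVP in the gas phase and a barrier is counted from the separated molecules, unless something else is named. The calculation gives a 27.1 kcal/mol barrier in electronic energy above the separated molecules at ωB97M-V/def2-TZVP//B3LYP-D3(BJ)/def2-SVP in the gas phase on the exo meta path. Beside it stands a 24.8 kcal/mol barrier in electronic energy above the separated molecules at ωB97M-V/def2-TZVP//B3LYP-D3(BJ)/def2-SVP in the gas phase on the endo meta path. The ortho pairing brings a 23.5 kcal/mol barrier in electronic energy above the separated molecules at ωB97M-V/def2-TZVP//B3LYP-D3(BJ)/def2-SVP in the gas phase on the endo ortho path. Next comes a 24.1 kcal/mol barrier in electronic energy above the separated molecules at ωB97M-V/def2-TZVP//B3LYP-D3(BJ)/def2-SVP in the gas phase on the exo ortho path. Over the four, the highest barrier in electronic energy above the separated molecules at ωB97M-V/def2-TZVP//B3LYP-D3(BJ)/def2-SVP in the gas phase in the series is 27.1 kcal/mol, on the exo meta path, and the spread is a range of 3.6 kcal/mol between the lowest and the highest value of the barrier in electronic energy above the separated molecules at ωB97M-V/def2-TZVP//B3LYP-D3(BJ)/def2-SVP in the gas phase in the series.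

What separates exo from endo within each pairing? For the meta pairing, the barrier in electronic energy above the separated molecules at ωB97M-V/def2-TZVP//B3LYP-D3(BJ)/def2-SVP in the gas phase on the endo meta path, 24.8 kcal/mol, is lower than that on the exo meta path, 27.1 kcal/mol. For the ortho pairing, the barrier in electronic energy above the separated molecules at ωB97M-V/def2-TZVP//B3LYP-D3(BJ)/def2-SVP in the gas phase of the endo ortho path and that of the exo ortho path lie 0.6 kcal/mol apart, which counts as about the same, and the endo ortho path and the exo ortho path lie too close to name a winner.

And what separates the two pairings? Among the endo forms, the barrier in electronic energy above the separated molecules at ωB97M-V/def2-TZVP//B3LYP-D3(BJ)/def2-SVP in the gas phase on the endo meta path, 24.8 kcal/mol, is higher than that on the endo ortho path, 23.5 kcal/mol. Among the exo forms, the barrier in electronic energy above the separated molecules at ωB97M-V/def2-TZVP//B3LYP-D3(BJ)/def2-SVP in the gas phase on the exo ortho path, 24.1 kcal/mol, is lower than that on the exo meta path, 27.1 kcal/mol.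

How do the products stand against the starting molecules? The calculation arrives at a reaction energy on the exo meta path of -22.4 kcal/mol in electronic energy between the separate, relaxed molecules of the two sides at ωB97M-V/def2-TZVP//B3LYP-D3(BJ)/def2-SVP in the gas phase. Its endo partner has a reaction energy on the endo meta path of -23.4 kcal/mol in electronic energy between the separate, relaxed molecules of the two sides at ωB97M-V/def2-TZVP//B3LYP-D3(BJ)/def2-SVP in the gas phase. The ortho pairing shows a reaction energy on the exo ortho path of -21.9 kcal/mol in electronic energy between the separate, relaxed molecules of the two sides at ωB97M-V/def2-TZVP//B3LYP-D3(BJ)/def2-SVP in the gas phase. Its endo partner comes to a reaction energy on the endo ortho path of -20.5 kcal/mol in electronic energy between the separate, relaxed molecules of the two sides at ωB97M-V/def2-TZVP//B3LYP-D3(BJ)/def2-SVP in the gas phase.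

How does charge lie on the reacting carbons at the transition states? One meta example carries -0.27 e on C8 at the transition state of the exo meta path, -0.03 e on C6 and 0.15 e on C3. One ortho example carries -0.22 e on C6 at the transition state of the endo ortho path, -0.09 e on C8 and 0.17 e on C3.

And on O7, the atom that gains a new partner on every path? Set side by side, in rising order of the charge on O7 at the transition state: the endo meta path, -0.45 e, and the exo meta path, -0.45 e, about the same; the endo ortho path, -0.40 e, and the exo ortho path, -0.39 e, about the same.

Does the charge on O7 at the transition state go along with the barrier?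

Among the four paths, in every pair that differs in both, the lower barrier in electronic energy above the separated molecules at ωB97M-V/def2-TZVP//B3LYP-D3(BJ)/def2-SVP in the gas phase goes with the less negative charge on O7 at the transition state; in one further pair the barrier differs though that charge does not.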